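`O/[CH:1]=[C:5](\O)[CH:3]=[O:6]`

Take the bonds to be made and broken at C1, C5, C3 and O6 in this step: `O/[CH:1]=[C:5](\O)[CH:3]=[O:6]>>O[CH:1]1[O:6][CH:3]=[C:5]1O`. In this step a carbon-oxygen bond forms, a carbon-carbon single bond becomes a double bond, a carbon-carbon double bond becomes a single bond and a carbon-oxygen double bond becomes a single bond; the steps of its class, steps that start from one molecule, taken from a public data set and computed anew, all share this pattern of bonds between the same elements. Of a structure only the changing bonds, and which of them have an atom in common, decide on membership; 9 non-hydrogen atoms is the largest member's size.

What do you have on the left? You have an open chain of three carbons. C1 carries a hydroxyl group and a hydrogen, and a double bond joins it to C5. C5 carries the second hydroxyl group and a single bond to C3. C3 is the carbon of an aldehyde group: it bears a hydrogen and a double bond to O6. Which bond is new? C1-O6 forms, and it joins the two ends of the chain C1, C5, C3, O6. What happens to the other three bonds? C1-C5 drops to a single bond, C5-C3 rises to a double bond, and C3-O6 drops to a single bond. At the saddle point, C1, C5, C3 and O6 form a ring of four atoms.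

And what stands on the right? You now have a ring of four atoms closed through O6, and C1 bears its hydroxyl group, its hydrogen, C5 and O6, all through single bonds.

Barriers from the minimum at the reactant end of the path, in electronic energy, in the gas phase, on geometries optimised at B3LYP-D3(BJ)/def2-SVP. This step's barrier reads 44.5 kcal/mol at M06-2X/def2-TZVP and 42.4 kcal/mol at ωB97M-V/def2-TZVP, a move by -2.1 kcal/mol. Its class, 123 steps computed alike, has a median of -2.5 kcal/mol for that change, with eight of ten from -3.0 kcal/mol to -2.0 kcal/mol: this step lies inside that span. For a next step of this class computed alike: add the class's median to the barrier at M06-2X/def2-TZVP and allow for 0.5 kcal/mol: in eight of ten or more of these steps the sum lay that near the barrier at ωB97M-V/def2-TZVP. Taken as it is, this step's barrier at M06-2X/def2-TZVP misses the one at ωB97M-V/def2-TZVP by 2.1 kcal/mol; adding the median gives 42.0 kcal/mol and leaves 0.4 kcal/mol: within the allowance. This step belongs to the 123 steps counted.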